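Question: for the transfer of a hydrogen and a dimethylamino group from `CC(O)N(C)C` to `C=C`, how high is the barrier, and what does the transition state look like?

The forecaster could see the drawn structures, the list of bonds that change, and the method and medium to be used. It could see no energy, no distance and no bond order. The whole step is `[CH2:7]=[CH2:8].C[N:1](C)[CH:9](C)[OH:6]>>C[CH:9]=[O:6].C[N:1](C)[CH2:8][CH3:7]`. As drawn, C7-H6 forms and C8-N1 forms, while H6-O6 breaks and N1-C9 breaks. C9-O6 rises to a double bond, and C8-C7 drops to a single bond. The products are `C[CH:9]=[O:6]` and `[CH3:7][CH2:8][N:1](C)C`. The reacting atoms O6, H6, C7, C8, N1 and C9 form a ring of six atoms at the transition state. For the names used below, partner A is `C[CH:9]([OH:6])[N:1](C)C`, which bears N1, H6, O6 and C9, and partner B is `[CH2:7]=[CH2:8]`, which bears C7 and C8.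

The forecaster reasoned that the alkene carries no polarising group and would therefore offer no stabilisation of charge. It reasoned that the transition state would have to carry a partly broken bond from oxygen to hydrogen as well as a stretching bond from carbon to nitrogen. A transfer of this kind was expected to be slow. The forecaster thought that the developing carbonyl group and the nucleophilic nitrogen would give some relief. The forecaster judged that the bonds made and the bonds lost would be of like strength, and that the step would release only some energy. From this it expected a central transition state. The hydrogen was expected to be partway across to C7, and the bond from N1 to C9 was expected to be stretched beyond a normal single bond without being severed.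

Now to the calculation, geometry to begin with. In the optimised saddle point the travelling hydrogen shows a C7-H6 distance of 1.51 Å at the transition state, against a C7-H6 distance of 1.10 Å at the product end of the path. On this distance, the blind forecast of 1.45 Å for C7-H6 at the transition state is 0.06 Å shorter than the calculated value and counts as a hit. The same hydrogen keeps an H6-O6 distance of 1.15 Å, and the new bond to nitrogen appears as a C8-N1 distance of 1.76 Å. The bond that releases the amino group starts from an N1-C9 distance of 1.46 Å at the reactant end of the path and stands at an N1-C9 distance of 1.57 Å at the transition state. The forecast of 1.95 Å for N1-C9 is 0.38 Å longer than the calculated value.

The motion across the saddle point belongs to a single imaginary frequency of 953i cm-1. Within that mode, C7-H6 makes up 55% of the stretching of the four forming and breaking bonds in the imaginary mode, and H6-O6 makes up 41% of the stretching of the four forming and breaking bonds in the imaginary mode.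

How far has each bond come? A word on definitions: the charges are IAO charges and the bond orders are of Wiberg's kind, in the IAO basis, at B3LYP-D3(BJ)/def2-SVP. On the side of the nitrogen, C8-N1 stands at 64% of its change in bond order at the transition state, and N1-C9 stands at 17% of its change in bond order. On the side of the hydrogen, C7-H6 stands at 38% of its change in bond order, and H6-O6 stands at 40% of its change in bond order. Over the set, the four forming and breaking bonds have made 40% of their change in bond order on average. As for the place of the saddle point along the path, the blind forecast that the transition state would be central does not hold: the transition state is early.

Last, the energies. The convention is this: barriers are counted from the separated molecules; unless something else is named they are given in electronic energy, in the gas phase, at ωB97M-V/def2-TZVP//B3LYP-D3(BJ)/def2-SVP. The two sides of the equation are separated by a -9.3 kcal/mol reaction energy in electronic energy between the separate, relaxed molecules of the two sides at ωB97M-V/def2-TZVP//B3LYP-D3(BJ)/def2-SVP in the gas phase. At the level of the geometry, the 20.4 kcal/mol of electronic energy to distort partner A, the 26.2 kcal/mol of electronic energy to distort partner B and the electronic interaction energy of -20.0 kcal/mol between them add up to the barrier of 26.6 kcal/mol in electronic energy above the separated molecules at B3LYP-D3(BJ)/def2-SVP in the gas phase. The answer to the first part of the question is a barrier in electronic energy above the separated molecules at ωB97M-V/def2-TZVP//B3LYP-D3(BJ)/def2-SVP in the gas phase that comes to 31.4 kcal/mol. The blind forecast of 39.0 kcal/mol for the barrier in electronic energy above the separated molecules at ωB97M-V/def2-TZVP//B3LYP-D3(BJ)/def2-SVP in the gas phase lies 7.6 kcal/mol over the calculated value.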